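Question: for the step `C/[CH:7]=[C:8](/O)C[CH:5](C)/[N:9]=[N:4]\[H]>>C[CH2:7][C:8]1(O)C[CH:5]1C.[N:4]#[N:9]`, how high is the barrier, and what are the lengths of the four forming and breaking bonds at the transition state? What follows is electronic energy at B3LYP-D3/TZVP in the gas phase wherever nothing else is named, with each barrier counted from the reactant as the data set optimised it on its own. Bond orders and charges are ours, at B3LYP-D3(BJ)/def2-SVP on the geometries of the RGD1 data set; the energies are that set's own, at B3LYP-D3/TZVP; the set assigned the saddle point to this reaction with a trained classifier, and it reports no path followed from it at a DFT level.

Solution. Read the reactant `[H]/[N:4]=[N:9]\[CH:5](C)C/[C:8](O)=[CH:7]\C` as drawn. C5 carries a methyl group and the diazene unit, with N9 bonded to C5, N9 doubly bonded to N4, and H4 on N4. One methylene group separates C5 from C8, the enol carbon that bears the hydroxyl group and is doubly bonded to C7. On the product side stand `C[CH2:7][C:8]1(O)C[CH:5]1C` and `N#N`. In the cyclopropanol, C8, the methylene carbon and C5 make up a three-membered ring, and C7 has become part of an ethyl group.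

Which bonds change? Comparing the two sides, C7-H4 forms and C5-C8 forms, while N4-H4 breaks and C5-N9 breaks. Between the two nitrogen atoms the double bond rises to a triple bond, and C8-C7 drops to a single bond.

What kind of transition state does this give? The reacting atoms H4, N4, N9, C5, C8 and C7 form a ring of six atoms, so every change can be written around one cycle. How long are the four bonds in that ring? The calculation gives lengths of 1.47 Å for C7-H4 and 2.31 Å for C5-C8 and 1.23 Å for N4-H4 and 2.09 Å for C5-N9 at the transition state.

How much of each bond is present at the saddle point? By bond order is meant the Wiberg bond order in the IAO basis, by charge the IAO charge, at B3LYP-D3(BJ)/def2-SVP on the data set's geometries. For the two breaking bonds, the bond order of N4-H4 at the transition state, 0.55, and that of C5-N9, 0.52, are about the same. For the two forming bonds, the bond order of C5-C8 at the transition state, 0.20, is smaller than that of C7-H4, 0.32. The two bonds that only change order show a bond order of 2.35 for N9-N4 at the transition state and a bond order of 1.45 for C8-C7.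

How do the partners of each exchange compare? For the hydrogen between N4 and C7, N4-H4 and C7-H4 are about equally far along at the transition state. At C5, which gives up nitrogen and takes on carbon, at the transition state, C5-N9 is further along than C5-C8. Where does the saddle point lie overall? In the calculation on average the four forming and breaking bonds stand at 35% of their change in bond order at the transition state, and the transition state is early.

How high is the barrier? The calculation gives a barrier of 37.4 kcal/mol in electronic energy at B3LYP-D3/TZVP in the gas phase (above the reactant as the data set optimised it on its own). What does the exchange of the diazene and the enol double bond for dinitrogen and a cyclopropane ring come to in energy? The calculation gives a reaction energy in electronic energy at B3LYP-D3/TZVP in the gas phase (between the molecules of the two sides, each as the data set optimised it on its own) that comes to -40.9 kcal/mol. For the back reaction it gives a 78.3 kcal/mol reverse barrier in electronic energy at B3LYP-D3/TZVP in the gas phase (above the separate products, each as the data set optimised it on its own).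

The answer: a barrier of 37.4 kcal/mol in electronic energy at B3LYP-D3/TZVP in the gas phase (above the reactant as the data set optimised it on its own); C7-H4 at 1.47 Å and C5-C8 at 2.31 Å and N4-H4 at 1.23 Å and C5-N9 at 2.09 Å at the transition state.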